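Question: how high is the barrier of the step `C1COC([C:1]#[N+:7][S-:4])O1.CC(C)(C)[C:8]#[CH:6]>>CC(C)(C)[c:8]1[s:4][n:7][c:1](C2OCCO2)[cH:6]1`, and what does each number quoted as that barrier stand for?

In `[S-:4][N+:7]#[C:1]C1OCCO1`, C1 carries the dioxolane ring through the ring carbon between the two oxygens. C1 is joined to N7, which bears a formal plus charge, and N7 is joined to S4, which bears a formal minus charge. In `[CH:6]#[C:8]C(C)(C)C`, C6 is the terminal alkyne carbon and carries hydrogen, while C8 carries the tert-butyl group. Two bonds form, C1-C6 and S4-C8. The product `CC(C)(C)c1cc(C2OCCO2)ns1` has a new five-membered ring, which bears the tert-butyl group and the dioxolane ring.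

The step drawn here, read from left to right, is a 1,3-dipolar cycloaddition of a nitrile sulfide to an alkyne.

The forecaster judged the nitrile sulfide a fleeting, high-energy dipole and expected an easy step from the weakly bound complex. It reasoned that two pi bonds would become two sigma bonds and that an unstable dipole would end up in a ring, so the reaction energy should be negative.

What follows is electronic energy at ωB97M-V/def2-TZVP on geometries from B3LYP-D3(BJ)/def2-SVP in the gas phase wherever nothing else is named, with each barrier counted from the complex of the two partners. The calculation gives a barrier of 15.3 kcal/mol in electronic energy above the complex of the two partners at ωB97M-V/def2-TZVP//B3LYP-D3(BJ)/def2-SVP in the gas phase. As for the height of the saddle point, the blind forecast of 13.0 kcal/mol for the barrier in electronic energy above the complex of the two partners at ωB97M-V/def2-TZVP//B3LYP-D3(BJ)/def2-SVP in the gas phase was 2.3 kcal/mol too low.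

The series of energies continues with a barrier of 15.0 kcal/mol in electronic energy with zero-point energy above the complex of the two partners at ωB97M-V/def2-TZVP//B3LYP-D3(BJ)/def2-SVP in the gas phase. Next comes a barrier of 14.3 kcal/mol in enthalpy above the complex of the two partners at ωB97M-V/def2-TZVP//B3LYP-D3(BJ)/def2-SVP in the gas phase.

The free energy of activation is the difference in Gibbs free energy between the saddle point and the starting minimum, and it is the quantity that enters a rate expression. For this step the computed value is a barrier of 15.9 kcal/mol in free energy (harmonic, 1 atm) above the complex of the two partners at ωB97M-V/def2-TZVP//B3LYP-D3(BJ)/def2-SVP in the gas phase. A different treatment of the low modes gives a barrier of 15.6 kcal/mol in free energy (low modes after Grimme, 1 atm) above the complex of the two partners at ωB97M-V/def2-TZVP//B3LYP-D3(BJ)/def2-SVP in the gas phase. A change of standard state gives a barrier of 15.9 kcal/mol in free energy (harmonic, 1 M) above the complex of the two partners at ωB97M-V/def2-TZVP//B3LYP-D3(BJ)/def2-SVP in the gas phase and a barrier of 15.6 kcal/mol in free energy (low modes after Grimme, 1 M) above the complex of the two partners at ωB97M-V/def2-TZVP//B3LYP-D3(BJ)/def2-SVP in the gas phase.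

The method can be varied as well. Keeping the structures of the saddle point and of the minima on both sides as B3LYP-D3(BJ)/def2-SVP gave them, the barrier in electronic energy above the complex of the two partners in the gas phase is 11.6 kcal/mol at B3LYP-D3(BJ)/def2-SVP, 15.8 kcal/mol at M06-2X/def2-TZVP, 10.5 kcal/mol at PBE0-D3(BJ)/def2-SVP, 15.0 kcal/mol at ωB97X-D/def2-SVP and 15.3 kcal/mol at ωB97M-V/def2-TZVP. Taken one at a time, going from B3LYP-D3(BJ)/def2-SVP to M06-2X/def2-TZVP//B3LYP-D3(BJ)/def2-SVP, in electronic energy in the gas phase, raises the barrier, counted from the complex of the two partners, by 4.2 kcal/mol. Turning to the other two functionals, going from B3LYP-D3(BJ)/def2-SVP to ωB97X-D/def2-SVP//B3LYP-D3(BJ)/def2-SVP, in electronic energy in the gas phase, raises the barrier, counted from the complex of the two partners, by 3.4 kcal/mol, while going from B3LYP-D3(BJ)/def2-SVP to PBE0-D3(BJ)/def2-SVP//B3LYP-D3(BJ)/def2-SVP, in electronic energy in the gas phase, lowers the barrier, counted from the complex of the two partners, by 1.1 kcal/mol.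

Solvent enters last: going from the gas phase to a conductor-like polarizable continuum model of toluene at B3LYP-D3(BJ)/def2-SVP, in electronic energy, moves the barrier, counted from the complex of the two partners, by 0.3 kcal/mol, which counts as about the same, and going from the gas phase to the SMD (solvation model based on density) continuum model of toluene at B3LYP-D3(BJ)/def2-SVP, in electronic energy, moves the barrier, counted from the complex of the two partners, by 0.7 kcal/mol, which counts as about the same. For the second solvent, going from the gas phase to a conductor-like polarizable continuum model of acetonitrile at B3LYP-D3(BJ)/def2-SVP, in electronic energy, moves the barrier, counted from the complex of the two partners, by 0.7 kcal/mol, which counts as about the same, and going from the gas phase to the SMD (solvation model based on density) continuum model of acetonitrile at B3LYP-D3(BJ)/def2-SVP, in electronic energy, raises the barrier, counted from the complex of the two partners, by 1.1 kcal/mol.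

The path ends at the product. The optimisation itself yields a reaction energy of -75.3 kcal/mol in electronic energy between the minima at the two ends of the path at B3LYP-D3(BJ)/def2-SVP in the gas phase. The step closes with a reaction energy of -82.6 kcal/mol in electronic energy between the minima at the two ends of the path at ωB97M-V/def2-TZVP//B3LYP-D3(BJ)/def2-SVP in the gas phase. The blind forecast of -64.0 kcal/mol for the reaction energy in electronic energy between the minima at the two ends of the path at ωB97M-V/def2-TZVP//B3LYP-D3(BJ)/def2-SVP in the gas phase was 18.6 kcal/mol too high.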